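`c1cc(-c2ncco2)cc([C:5]2=[CH:1][C:8](=[O:9])[C:10](=[O:6])[O:3]2)c1`

Notes for later: one saddle point, several levels. The five-membered ring holds O3, C5, C1, C8 and C10. C5 carries the aryl group, a benzene ring with an oxazole ring at the meta position. C1 bears the one ring hydrogen. C8 and C10 are neighbouring carbonyl carbons, with O9 on C8 and O6 on C10, and O3 links C10 back to C5.

The step as drawn: `c1cc(-c2ncco2)cc([C:5]2=[CH:1][C:8](=[O:9])[C:10](=[O:6])[O:3]2)c1>>c1cc(-c2ncco2)cc([C:5]([CH:1]=[C:8]=[O:9])=[O:3])c1.[C-:10]#[O+:6]`.

As drawn, from left to right, this step is a loss of carbon monoxide from a furan-2,3-dione to an alpha-oxoketene.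

Two bonds break, O3-C10 and C10-C8, and C10 leaves with O6 as carbon monoxide. In the open chain, O3-C5 rises to a double bond, C8-C1 rises to a double bond, and C1-C5 drops to a single bond; in the carbon monoxide, C10-O6 rises to a triple bond. How high is the barrier for this step, and how far does that number differ from one level to the next? What reaction energy goes with each level?

The saddle point and the minima on both sides were optimised at B3LYP-D3(BJ)/def2-SVP, and each other level here is a single point on those geometries. Energies are given in electronic energy at B3LYP-D3(BJ)/def2-SVP in the gas phase, unless something else is named, and a barrier is counted from the reactant at its lowest located minimum. For this step the calculation has a barrier in electronic energy above the reactant at its lowest located minimum at B3LYP-D3(BJ)/def2-SVP in the gas phase that comes to 28.1 kcal/mol. The first single point brings a barrier in electronic energy above the reactant at its lowest located minimum at M06-2X/6-311+G(d,p)//B3LYP-D3(BJ)/def2-SVP in the gas phase that comes to 28.1 kcal/mol. The next two levels form a pair, one functional with two basis sets. Its first member brings a barrier in electronic energy above the reactant at its lowest located minimum at PBE0-D3(BJ)/def2-SVP//B3LYP-D3(BJ)/def2-SVP in the gas phase that comes to 34.3 kcal/mol. Its second member brings a barrier in electronic energy above the reactant at its lowest located minimum at PBE0-D3(BJ)/def2-TZVP//B3LYP-D3(BJ)/def2-SVP in the gas phase that comes to 32.1 kcal/mol. The last pair is built the same way on another functional. There the first member has a barrier in electronic energy above the reactant at its lowest located minimum at ωB97X-D/def2-SVP//B3LYP-D3(BJ)/def2-SVP in the gas phase that comes to 32.7 kcal/mol. The second member has a barrier in electronic energy above the reactant at its lowest located minimum at ωB97X-D/6-311+G(d,p)//B3LYP-D3(BJ)/def2-SVP in the gas phase that comes to 29.1 kcal/mol.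

Now the two sides as separate molecules: the ring on one side, the chain and carbon monoxide on the other. The geometry's own level has a reaction energy in electronic energy between the separate, relaxed molecules of the two sides at B3LYP-D3(BJ)/def2-SVP in the gas phase that comes to 21.8 kcal/mol, and the first single point has a reaction energy in electronic energy between the separate, relaxed molecules of the two sides at M06-2X/6-311+G(d,p)//B3LYP-D3(BJ)/def2-SVP in the gas phase that comes to 13.4 kcal/mol. The first pair brings a reaction energy in electronic energy between the separate, relaxed molecules of the two sides at PBE0-D3(BJ)/def2-SVP//B3LYP-D3(BJ)/def2-SVP in the gas phase that comes to 29.6 kcal/mol and a reaction energy in electronic energy between the separate, relaxed molecules of the two sides at PBE0-D3(BJ)/def2-TZVP//B3LYP-D3(BJ)/def2-SVP in the gas phase that comes to 24.8 kcal/mol. The last pair brings a reaction energy in electronic energy between the separate, relaxed molecules of the two sides at ωB97X-D/def2-SVP//B3LYP-D3(BJ)/def2-SVP in the gas phase that comes to 21.9 kcal/mol and a reaction energy in electronic energy between the separate, relaxed molecules of the two sides at ωB97X-D/6-311+G(d,p)//B3LYP-D3(BJ)/def2-SVP in the gas phase that comes to 15.4 kcal/mol.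

Next, the barrier at each single point set against the geometry's own level, in the same order. For the first single point, in electronic energy in the gas phase, the change from B3LYP-D3(BJ)/def2-SVP to M06-2X/6-311+G(d,p)//B3LYP-D3(BJ)/def2-SVP moves the barrier, counted from the reactant at its lowest located minimum, by 0.0 kcal/mol, which counts as about the same. On to the first pair: in electronic energy in the gas phase, the change from B3LYP-D3(BJ)/def2-SVP to PBE0-D3(BJ)/def2-SVP//B3LYP-D3(BJ)/def2-SVP raises the barrier, counted from the reactant at its lowest located minimum, by 6.2 kcal/mol. For its second member, in electronic energy in the gas phase, the change from B3LYP-D3(BJ)/def2-SVP to PBE0-D3(BJ)/def2-TZVP//B3LYP-D3(BJ)/def2-SVP raises the barrier, counted from the reactant at its lowest located minimum, by 4.0 kcal/mol. Then the last pair: in electronic energy in the gas phase, the change from B3LYP-D3(BJ)/def2-SVP to ωB97X-D/def2-SVP//B3LYP-D3(BJ)/def2-SVP raises the barrier, counted from the reactant at its lowest located minimum, by 4.6 kcal/mol. For its second member, in electronic energy in the gas phase, the change from B3LYP-D3(BJ)/def2-SVP to ωB97X-D/6-311+G(d,p)//B3LYP-D3(BJ)/def2-SVP moves the barrier, counted from the reactant at its lowest located minimum, by 1.0 kcal/mol, which counts as about the same.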